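`c1cc(ccc1)N1[C@H]([C@H]([C:2]([O-:7])=O)C1=O)c1sccc1.C[CH2:3][Br:4]`

The first thought on seeing these structures concerns O7 and C3: `c1cc(ccc1)N1[C@H]([C@H]([C:2]([O-:7])=O)C1=O)c1sccc1.C[CH2:3][Br:4]>>c1(cccs1)[C@H]1[C@H]([C:2](=O)[O:7][CH2:3]C)C(N1c1ccccc1)=O.[Br-:4]`. The forecaster pictured backside attack of O7 on C3, with bromide expelled in a single step. The drawing shows a displacement of halide from an alkyl halide by a carboxylate. The substrate carries its carboxylate on a four-membered lactam ring, at the carbon next to the ring carbonyl. A phenyl group stands on the ring nitrogen and a thienyl group on the remaining ring carbon. In the bromoethane, C3 bears Br4 and a methyl group.

The forecaster reasoned that contacts between the carboxylate oxygens and the ethyl hydrogens would bind the two partners. Part of that binding should be given up at the saddle point, and a real barrier should remain. The forecaster judged the carboxylate a fairly weak nucleophile, made weaker by the neighbouring lactam carbonyl. It reasoned that the polarisable aryl and thienyl groups would stabilise the charge as well. The methyl group on C3 was thought to raise the barrier. Bromide should be a good leaving group, and forming the ester should be moderately exothermic. The forecaster concluded that the transition state should be somewhat early to balanced. The forecaster inferred from these points one value for the barrier and one length each for O7-C3 and C3-Br4.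

OrbMol v2 (a neural network potential) provided the structures and energies. Barriers start from the complex of both partners, in gas-phase electronic energy, save where noted. The calculation arrives at a barrier that comes to 16.0 kcal/mol. The blind forecast of 16.0 kcal/mol for the barrier came out right to the printed digit. The path started from one initial conformer.

GFN2-xTB provided both the charges and the Wiberg bond orders. The next question is how far the bonds have changed. The computed structure carries O7-C3 with a bond order of 0.29 at the saddle point and C3-Br4 with a bond order of 0.53. The carboxylate carbon C2 enters the picture too, with C2-O7 with a bond order of 1.42.

Lengths give the second view of the same two bonds. The bond C3-Br4 breaks. The optimised structures have C3-Br4 measuring 1.98 Å at the path's start and C3-Br4 measuring 2.48 Å at the saddle point. The forecast of 2.37 Å for C3-Br4 lay 0.11 Å too short. The bond O7-C3 forms and joins the ethyl group to the ester oxygen. For this bond the optimised structures have O7-C3 measuring 1.47 Å at the end of the path and O7-C3 measuring 2.05 Å at the transition state. The forecast of 2.05 Å for O7-C3 came out right to the printed digit. The potential mimics ωB97M-V in def2-TZVPD.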